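`C[C:10]1=[CH:8][CH2:1][CH:5]=[C:4](c2ccc([N+](=O)[O-])cc2)[CH2:9]1`

Start at the reactant end of the path, with the ring intact and every bond in its drawn place. The molecule is a six-membered carbon ring with two double bonds, one between C8 and C10 and one between C4 and C5. C10 carries a methyl group. C4 carries a para-nitrophenyl group. The two double bonds are kept apart by two methylene carbons, C1 and C9, which stand opposite each other in the ring. C1 is joined to C8 and C5, and C9 is joined to C10 and C4. Each of these two carbons holds two hydrogens; the pair to watch is H1 on C1 and H9 on C9.

The reaction in labelled form is `C[C:10]1=[CH:8][CH2:1][CH:5]=[C:4](c2ccc([N+](=O)[O-])cc2)[CH2:9]1>>C[c:10]1[cH:8][cH:1][cH:5][c:4](-c2ccc([N+](=O)[O-])cc2)[cH:9]1.[H][H]`. As drawn, from left to right, this step is a loss of dihydrogen from a cyclohexa-1,4-diene to an arene.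

Two bonds must break, H1-C1 and C9-H9, and one must form, H1-H9, so that one molecule of dihydrogen leaves the ring. On the right of the arrow, C1 and C9 each keep one hydrogen, and the ring is a benzene ring that still bears the methyl group on C10 and the nitrophenyl group on C4. No carbon-carbon bond is cut. Three things are open: where the transition state lies, how high it stands, and how the two breaking bonds move relative to each other.

Two conventions come first. Energies are given in electronic energy at B3LYP-D3(BJ)/def2-SVP in the gas phase, unless something else is named, and a barrier is counted from the minimum at the reactant end of the path. By bond order is meant the Wiberg bond order in the IAO basis.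

Where along the path does the transition state lie? The transition state lies at 35% of the stretch of the path in which the bonds change. Now take the three bonds around H1 and H9 at that point in the calculation: at 35% of the stretch of the path in which the bonds change the electronic energy at B3LYP-D3(BJ)/def2-SVP in the gas phase is 46.4 kcal/mol above the minimum at the reactant end of the path, with H1-H9 at 1.03 Å (bond order 0.43), H1-C1 at 1.51 Å (0.45), C9-H9 at 1.50 Å (0.46).

How high is that climb? The climb comes out as a barrier of 46.4 kcal/mol in electronic energy above the minimum at the reactant end of the path at B3LYP-D3(BJ)/def2-SVP in the gas phase. Beside it stands a barrier of 50.0 kcal/mol in electronic energy above the minimum at the reactant end of the path at ωB97M-V/def2-TZVP//B3LYP-D3(BJ)/def2-SVP in the gas phase.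

How far have the bond changes come at that point? Judged by how far the bond changes have come, the transition state is central. And do H1-C1 and C9-H9 stand level with each other there? At the transition state, H1-C1 and C9-H9 are about equally far along.

Over the length of the path, do these two bonds change one after the other, or as a pair? Along the path H1-C1 and C9-H9 change together. Marked bond by bond, H1-C1 is half changed at 34% of the stretch of the path in which the bonds change, and C9-H9 is half changed at 35% of that stretch.

Now look at H1-H9 again, with C1 and C9 beside it: at 95% of the stretch of the path in which the bonds change the electronic energy at B3LYP-D3(BJ)/def2-SVP in the gas phase is 22.7 kcal/mol above the minimum at the reactant end of the path, with H1-H9 at 0.77 Å (bond order 0.93), H1-C1 at 2.11 Å (0.05), C9-H9 at 2.09 Å (0.05).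

Even so, the point at 95% of that stretch is not the path's end: its energy stands 24.1 kcal/mol above the minimum at the product end of the path. For the whole step the calculation gives a reaction energy of -1.4 kcal/mol in electronic energy between the minima at the two ends of the path at B3LYP-D3(BJ)/def2-SVP in the gas phase.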